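The reaction `[CH:4]#[N+:2][NH-:8].c1coc([C:3]#[CH:7])n1>>c1coc(-[c:3]2[cH:4][n:2][nH:8][cH:7]2)n1` has two bonds to make, C4-C3 and N8-C7, and none is drawn as breaking. C4-N2 and C3-C7, each drawn triple in the reactants, end as bonds of a new ring of five atoms. The partner `[CH:4]#[N+:2][NH-:8]` brings C4, N2 and N8 into that ring, and the other partner brings C3 and C7.

A second reaction differs from this one in one group. The oxazol-2-yl group of `[CH:7]#[C:3]c1ncco1` gives way to the 4-acetylphenyl group of `[CH:7]#[C:3]c1ccc(C(C)=O)cc1`, and `[CH:4]#[N+:2][NH-:8]` stays as it is. The oxazol-2-yl group is joined through its ring carbon between nitrogen and oxygen, the 4-acetylphenyl group through the ring carbon opposite the acetyl group. Either way, the group stands on C3, an atom that takes up a new bond in C4-C3. C7, next to C3, takes up the other new bond.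

What does this one change do to the barrier? Does the bond at C3 answer to the change? Does N8-C7, one atom further off, answer as well? And where does each reaction end?

Energies are given in electronic energy at ωB97M-V/def2-TZVP//B3LYP-D3(BJ)/def2-SVP in the gas phase and a barrier is counted from the separated molecules, unless something else is named. Across the pair, going from the oxazol-2-yl member to the 4-acetylphenyl member raises the barrier in electronic energy above the separated molecules at ωB97M-V/def2-TZVP//B3LYP-D3(BJ)/def2-SVP in the gas phase by 4.5 kcal/mol, from 4.8 kcal/mol to 9.3 kcal/mol.

The group sits on C3, and the bond to ask about now is C4-C3; N8-C7 comes then. Bond orders are Wiberg bond orders in the IAO basis and charges are IAO charges, at B3LYP-D3(BJ)/def2-SVP. Within the oxazol-2-yl member the two new bonds can be set side by side: at the transition state of the oxazol-2-yl member, C4-C3 and N8-C7 are about equally far along. How do the members compare at these bonds and at the carbons C4 and C7? The two members are about the same in the share of its change in bond order that C4-C3 has made, the share of its change in bond order that N8-C7 has made, the charge on C4 and the charge on C7, all at the transition state. As for the position along the path, the transition state is early in both members.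

Two reacting atoms remain. At the atom that carries the group, the charge on C3 at the transition state of the oxazol-2-yl member, -0.09 e, is more negative than that at the transition state of the 4-acetylphenyl member, -0.06 e. At the nitrogen end of the new N8-C7 bond, the charge on N8 at the transition state of the oxazol-2-yl member, -0.37 e, is more negative than that at the transition state of the 4-acetylphenyl member, -0.34 e.

Where does each reaction end? The reaction energy in electronic energy between the separate, relaxed molecules of the two sides at ωB97M-V/def2-TZVP//B3LYP-D3(BJ)/def2-SVP in the gas phase for the oxazol-2-yl member, -117.0 kcal/mol, is lower than that for the 4-acetylphenyl member, -111.0 kcal/mol.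

A look back at the barriers closes the comparison, now with the method used for the geometries: the barrier in electronic energy above the separated molecules at B3LYP-D3(BJ)/def2-SVP in the gas phase for the oxazol-2-yl member, 2.4 kcal/mol, is lower than that for the 4-acetylphenyl member, 6.8 kcal/mol.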